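The forecaster could see the two drawn structures, the list of bonds that change, and the level and medium that were asked for. It could see no energy, no distance and no bond order from the calculation. What the drawings show is an open chain, `C[C:8]([C:6](N)=[CH2:1])=[C:9](N)N`, which becomes a four-membered ring, `C[C:8]1=[C:6](N)[CH2:1][C:9]1(N)N`. The reacting carbons of the chain are C1, C6, C8 and C9. C9 bears two amino groups, C6 bears one, C8 bears a methyl group, and C1 is a methylene end. In the step C9-C1 forms. C9-C8 drops to a single bond, C8-C6 rises to a double bond, and C6-C1 drops to a single bond. No bond is broken outright, and the reacting atoms form a ring of four.

The forecaster reasoned that the cost would lie in twisting the two ends, in pyramidalizing C9 and C1, and in closing a small ring. It thought that the two amino groups on C9 would push electron density toward the methylene end. Such a polarization was expected to ease the closure relative to an unsubstituted chain. Against this, the forecaster argued that C9 would give up its conjugation with the chain on becoming a saturated ring carbon, so that the reaction should cost energy and the barrier should be pushed back up. Its guess for the barrier was the balance it expected from these two effects. For the new bond the forecaster pictured a separation partway between the through-space distance of the open chain and the final single bond. On the position of the transition state, the forecaster held that an energy-consuming reaction would shift it toward the product, but that the bond would still be incompletely made in absolute terms. It guessed a central position.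

Now to the calculation. On the course of the closure, the path runs in one stage, and the saddle point carries a single imaginary frequency of 426i cm-1. The geometry there shows a C9-C1 distance of 2.20 Å at the transition state, to be set beside a C9-C1 distance of 1.59 Å at the product end of the path. A word on conventions is needed here: the charges are IAO charges and the bond orders are of Wiberg's kind, in the IAO basis, at B3LYP-D3(BJ)/def2-SVP. The calculation gives a bond order of 0.47 for C9-C1 at the transition state and a bond order of 1.50 for C8-C6. The two bonds that are drawn double in the open chain show a bond order of 1.12 for C9-C8 and a bond order of 1.22 for C6-C1. As a measure of the new bond, C9-C1 stands at 49% of its change in bond order.

The polarization between the two ends can be followed through the charges. The calculation gives a charge of 0.23 e on C9 at the reactant end of the path and a charge of -0.44 e on C1. At the saddle point it gives a charge of 0.28 e on C9 at the transition state and a charge of -0.46 e on C1.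

The energies come next, and their convention is this: what follows is electronic energy at ωB97M-V/def2-TZVP on geometries from B3LYP-D3(BJ)/def2-SVP in the gas phase wherever nothing else is named, with each barrier counted from the minimum at the reactant end of the path. For the whole step the calculation gives a reaction energy of 9.3 kcal/mol in electronic energy between the minima at the two ends of the path at ωB97M-V/def2-TZVP//B3LYP-D3(BJ)/def2-SVP in the gas phase. As for the dependence on the functional, on this one geometry the barrier in electronic energy above the minimum at the reactant end of the path in the gas phase comes to 38.9 kcal/mol at B3LYP-D3(BJ)/def2-SVP, 42.1 kcal/mol at M06-2X/def2-TZVP and 40.4 kcal/mol at ωB97M-V/def2-TZVP.

The verdicts can then be taken item by item. On the height of the climb, the blind forecast of 38.0 kcal/mol for the barrier in electronic energy above the minimum at the reactant end of the path at ωB97M-V/def2-TZVP//B3LYP-D3(BJ)/def2-SVP in the gas phase came out 2.4 kcal/mol too low. On the length of the new bond, the blind forecast of 2.15 Å for C9-C1 at the transition state came out 0.05 Å too short, which counts as a hit. On where the saddle point lies along the path, the blind forecast that the transition state would be central holds: this is a central transition state.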